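Which bonds have to be made and broken in `CC(=O)[N-:8][N+:7](C)=[CH2:9].CO[C:2](C)=[CH2:4]>>CO[C@:2]1(C)[CH2:9][N:7](C)[N:8](C(C)=O)[CH2:4]1`, and where does the computed barrier of this step stand within its class? As drawn, from left to right, this step is a 1,3-dipolar cycloaddition of an azomethine imine to an alkene. C9-C2 and N8-C4 are the two new bonds, and both form in this one step. C9-N7 drops to a single bond, and C2-C4 drops to a single bond. The azomethine imine `[CH2:9]=[N+:7](C)[N-:8]C(C)=O` has a positive formal charge on N7 and a negative formal charge on N8, and these two nitrogens are bonded to each other. N7 bears a methyl group and the methylene carbon C9, while N8 bears an acetyl group. The alkene `[CH2:4]=[C:2](C)OC` has a methoxy group and a methyl group on C2, and C4 is its methylene end. The product `CO[C@:2]1(C)[CH2:9][N:7](C)[N:8](C(C)=O)[CH2:4]1` is a five-membered ring of C2, C9, N7, N8 and C4, with no formal charge on either nitrogen. C2, an alkene carbon in the reactant, is a stereocentre in the product, drawn with one configuration. The zero of every barrier is the separated molecules; no structure was relaxed in a solvent model: each such model acts on the gas-phase geometries as they are; barriers are told in electronic energy, at B3LYP-D3(BJ)/def2-SVP. For this step the calculation gives a barrier of 14.7 kcal/mol in the gas phase and of 17.0 kcal/mol in a conductor-like polarizable continuum model of acetonitrile, a shift of +2.3 kcal/mol with the change of medium. Looking at all 221 counted steps of this class, the median of the shifts is +3.0 kcal/mol, and +1.4 kcal/mol to +5.1 kcal/mol is the span of eight in ten; this step is one of the counted; it lies within that span. With a further step of the class in view, add 3.0 kcal/mol to its barrier in the gas phase to estimate the one in the conductor-like model of acetonitrile, the margin being 2.1 kcal/mol (so far does the span reach from its median); no error of a continuum model is in that margin, only the spread of the shift; at 2.1 kcal/mol the margin is over half of the median's 3.0 kcal/mol: the rule says which way the barrier shifts rather than how far. With this step's own numbers the rule reads 14.7 kcal/mol plus 3.0 kcal/mol, or 17.7 kcal/mol; computed in the conductor-like model of acetonitrile, the barrier is 17.0 kcal/mol; the gap, 0.7 kcal/mol, lies inside the margin; with nothing added the gap would be 2.3 kcal/mol.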